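`C[C:9]1=[CH:7][CH:3]=[CH:8]C1.O=C[C:2](F)=[CH2:5]`

Student: How high is the barrier of this cycloaddition, and what does the number depend on?

Tutor: Start with the ring of atoms in which the bonds change. At the saddle point six reacting atoms form a ring: C9, C7, C3 and C8 of the diene `C[C:9]1=[CH:7][CH:3]=[CH:8]C1`, and C2 and C5 of its partner `O=C[C:2](F)=[CH2:5]`. C9 carries the methyl group. C2 carries the fluorine and the aldehyde group, and C5 is the methylene end. Read round the ring. C9-C2 forms and C8-C5 forms. C9-C7 drops to a single bond, and C3-C8 drops to a single bond as well. C7-C3 rises to a double bond. C2-C5 drops to a single bond. What comes out is the bicyclic aldehyde `C[C@@:9]12C[C@@H:8]([CH:3]=[CH:7]1)[CH2:5][C@@:2]2(F)C=O`. The arrangement at the saddle point is endo, and the diene unit is s-cis.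

That is as much as the drawn structures tell. A barrier, however, is always a barrier at some level of theory, and a convention is needed before any energy is named: the level is B3LYP-D3(BJ)/def2-SVP in the gas phase and the energies are given in electronic energy, unless something else is named; a barrier is counted from the separated molecules. The saddle point and the minima on both sides were optimised at that level, and each of the other two levels is a single point on those geometries.

What is open, then? How high is the barrier at the geometry's own level? What do the other two levels give for the same step? And by how much does each of them differ from the first?

Take the barriers one level after another: the barrier in electronic energy above the separated molecules in the gas phase, always with the saddle point and the minima on both sides as optimised at B3LYP-D3(BJ)/def2-SVP, comes to 3.8 kcal/mol at B3LYP-D3(BJ)/def2-SVP, 6.6 kcal/mol at M06-2X/6-31G(d) and 11.5 kcal/mol at ωB97M-V/def2-TZVP.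

Now the energy of the whole step. For the geometry's own level the calculation gives a reaction energy of -28.3 kcal/mol in electronic energy between the separate, relaxed molecules of the two sides at B3LYP-D3(BJ)/def2-SVP in the gas phase. The second level in the row has a reaction energy of -35.0 kcal/mol in electronic energy between the separate, relaxed molecules of the two sides at M06-2X/6-31G(d)//B3LYP-D3(BJ)/def2-SVP in the gas phase. For the third we find a reaction energy of -31.9 kcal/mol in electronic energy between the separate, relaxed molecules of the two sides at ωB97M-V/def2-TZVP//B3LYP-D3(BJ)/def2-SVP in the gas phase.

There remain the shifts of the barrier against the geometry's own level, in the same order of levels. To begin, in electronic energy in the gas phase, the change from B3LYP-D3(BJ)/def2-SVP to M06-2X/6-31G(d)//B3LYP-D3(BJ)/def2-SVP raises the barrier, counted from the separated molecules, by 2.9 kcal/mol. Then, in electronic energy in the gas phase, the change from B3LYP-D3(BJ)/def2-SVP to ωB97M-V/def2-TZVP//B3LYP-D3(BJ)/def2-SVP raises the barrier, counted from the separated molecules, by 7.7 kcal/mol.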